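Look at what stands on the reacting atoms in `CC(=O)c1ccc([C@@H:4]2[CH:3]=[CH:5][CH2:1][O:9][S@@:2]2=O)cc1>>CC(=O)c1ccc(/[CH:4]=[CH:3]\[CH:5]=[CH2:1])cc1.O=[S:2]=[O:9]`. C4 carries one hydrogen and a benzene ring with an acetyl group para to it, and C4 is also bonded to the sulfur S2. That sulfur holds another oxygen by a double bond outside the ring, and its neighbour in the ring is O9. O9 is bonded to the methylene carbon C1, and C1 is joined to C5. C5 and C3 are the two carbons of the ring's one double bond, and C3 is bonded to C4. Count the ring as drawn: C4, C3, C5, C1, O9, S2, six atoms, with sulfur and oxygen side by side.

What stands on the other side of the arrow? You find the open-chain diene `[CH2:1]=[CH:5]/[CH:3]=[CH:4]\c1ccc(C(C)=O)cc1` and sulfur dioxide, `O=[S:2]=[O:9]`. Which bonds must go? The ring opens at two places: C4-S2 breaks, and C1-O9 breaks. What happens to the four carbons? C4-C3 rises to a double bond, C5-C1 rises to a double bond, and C3-C5 drops to a single bond. And the sulfur? O9-S2 rises to a double bond, and S2 leaves with both its oxygens. The aryl group stays on C4, and the product is drawn with that group and the vinyl end cis across C4-C3. At the saddle point the reacting atoms form a ring of six atoms, and its shape is exo.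

How high is that saddle point?

Each number in a solvent rests on single points at the gas-phase geometries, in electronic energy at B3LYP-D3(BJ)/def2-SVP, and is set against the gas phase; the barrier is counted from the minimum at the reactant end of the path; up to 0.5 kcal/mol counts as about the same. For the loss of sulfur dioxide from this ring the calculation finds a barrier of 22.0 kcal/mol in the gas phase. In the conductor-like model acetonitrile raises the barrier by 0.2 kcal/mol and toluene raises it by 0.1 kcal/mol: both count as about the same as in the gas phase. The acetyl group stands para to C4, and none of its bonds changes in this step. In SMD acetonitrile raises the barrier by 0.3 kcal/mol and toluene raises it by 0.2 kcal/mol: both count as about the same as in the gas phase. S2 keeps its outer oxygen throughout the step. The conductor-like model and SMD lie within 0.5 kcal/mol of each other in the barrier, for each solvent. Charges are IAO charges. The labelled atoms are the six ring atoms as drawn, with C4, C3, C5 and C1 the four carbons, S2 the sulfur and O9 the ring oxygen, and at them C4-S2 and C1-O9 break, C4-C3, C5-C1 and O9-S2 gain double-bond character, and C3-C5 drops to a single bond. At the transition state the labelled atoms bear about as much charge, signs aside, as at the reactant end of the path. In every 100 steps computed alike whose labelled atoms bear about as much charge, signs aside, at the transition state, acetonitrile in the conductor-like model lowers the barrier in 46, raises it in 18 and leaves it about the same in 36: this step belongs to the 36 with about the same barrier; in SMD acetonitrile leaves this step's barrier about the same. On the same geometries the more reliable ωB97M-V/def2-TZVP puts this step's gas-phase barrier about 9 kcal/mol higher than B3LYP-D3(BJ)/def2-SVP does, which would make it about 31 kcal/mol.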